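Look at what you start from. On one side stands the three-atom molecule `[CH:6]#[N+:2][S-:7]`, with C6 at one end, N2 in the middle and S7 at the other end. On the other side stands a ketone with two vinyl groups, `C=CC(=O)[CH:9]=[CH2:8]`. One of those vinyl groups reacts, through C9, the carbon attached to the carbonyl group, and C8, its terminal methylene end. What is the fork? C6 and S7 each need a new partner, and C9 and C8 can be paired with them in two ways.

On the substituted carbon at sulfur path, S7 bonds to C9 and C6 bonds to C8: `[CH:6]#[N+:2][S-:7].C=CC(=O)[CH:9]=[CH2:8]>>C=CC(=O)[C@@H:9]1[S:7][N:2]=[CH:6][CH2:8]1`. On the substituted carbon at carbon path, the pairing is swapped, with C6 bonding to C9 and S7 bonding to C8: `[CH:6]#[N+:2][S-:7].C=CC(=O)[CH:9]=[CH2:8]>>C=CC(=O)[C@H:9]1[CH:6]=[N:2][S:7][CH2:8]1`. Two bonds form on each path. In both, C8-C9 drops to a single bond, and C6-N2, drawn triple at the start, is drawn double at the end. Each product, `C=CC(=O)[C@H:9]1[CH2:8][CH:6]=[N:2][S:7]1` or `C=CC(=O)[C@H:9]1[CH:6]=[N:2][S:7][CH2:8]1`, has a five-membered ring with the untouched vinyl ketone chain on it. The difference lies in the ring neighbour of C9: S7 in the one, C6 in the other.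

That leaves you three open questions. How far have the new bonds come at each transition state? How high is each barrier? And what tells the two transition states apart?

Follow each path to its transition state. Charges are IAO charges and bond orders are Wiberg bond orders in the IAO basis, at B3LYP-D3(BJ)/def2-SVP. Where does the substituted carbon at sulfur path stand? The two forming bonds have made 22% of their change in bond order on average at the transition state of the substituted carbon at sulfur path. And the substituted carbon at carbon path? The two forming bonds have made 27% of their change in bond order on average at the transition state of the substituted carbon at carbon path. Put into one word for the pair of them, the transition state is early in both paths.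

Now for the heights. The level is ωB97M-V/def2-TZVP//B3LYP-D3(BJ)/def2-SVP in the gas phase and the energies are given in electronic energy, unless something else is named; a barrier is counted from the separated molecules. Both paths start from the same zero, and you can set them side by side: the barrier in electronic energy above the separated molecules at ωB97M-V/def2-TZVP//B3LYP-D3(BJ)/def2-SVP in the gas phase on the substituted carbon at sulfur path, 3.6 kcal/mol, and that on the substituted carbon at carbon path, 4.6 kcal/mol, are about the same. What is the gap? The barrier in electronic energy above the separated molecules at ωB97M-V/def2-TZVP//B3LYP-D3(BJ)/def2-SVP in the gas phase of the substituted carbon at carbon path and that of the substituted carbon at sulfur path lie 1.0 kcal/mol apart, which counts as about the same. Is there a verdict? The substituted carbon at sulfur path and the substituted carbon at carbon path lie too close to name a winner.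

Turn next to the transition states themselves. How evenly do the two new bonds share the work? The synchronicity at the transition state of the substituted carbon at carbon path, 0.87, is larger than that at the transition state of the substituted carbon at sulfur path, 0.79. Where does the charge sit? Take the carbon end of the three-atom molecule: the charge on C6 at the transition state of the substituted carbon at sulfur path, -0.04 e, and that at the transition state of the substituted carbon at carbon path, -0.04 e, are about the same. At its sulfur end, the charge on S7 at the transition state of the substituted carbon at carbon path, 0.09 e, is more positive than that at the transition state of the substituted carbon at sulfur path, 0.05 e. And on the two vinyl carbons? The substituted carbon at sulfur path has a charge of -0.26 e on C8 at the transition state of the substituted carbon at sulfur path and a charge of -0.18 e on C9. The substituted carbon at carbon path has a charge of -0.22 e on C9 at the transition state of the substituted carbon at carbon path and a charge of -0.25 e on C8.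

What about the two products? The reaction energy in electronic energy between the separate, relaxed molecules of the two sides at ωB97M-V/def2-TZVP//B3LYP-D3(BJ)/def2-SVP in the gas phase on the substituted carbon at carbon path, -52.1 kcal/mol, is higher than that on the substituted carbon at sulfur path, -54.3 kcal/mol.

Take one last pair of barriers and weigh it for yourself: the barrier in electronic energy above the separated molecules at B3LYP-D3(BJ)/def2-SVP in the gas phase on the substituted carbon at carbon path, 0.8 kcal/mol, is higher than that on the substituted carbon at sulfur path, -1.3 kcal/mol.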